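`[CoH:3]<-1(<-[C-]#[O+])(<-[C-]#[O+])(<-[C-:4]#[O+])<-[CH2:1]=[CH:5]1c1cc([nH]c(n1[C@H]1O[C@@H]([C@@H](O)[C@H]1O)CO)=O)=O`

On both sides of the step the uracil ring keeps its sugar, and Co3 keeps its carbon monoxide ligands. The step starts from this hydrido cobalt carbonyl complex of a vinyl uridine and ends at its cobalt alkyl: `[CoH:3]<-1(<-[C-]#[O+])(<-[C-]#[O+])(<-[C-:4]#[O+])<-[CH2:1]=[CH:5]1c1cc([nH]c(n1[C@H]1O[C@@H]([C@@H](O)[C@H]1O)CO)=O)=O>>[Co:3](<-[C-:4]#[O+])(<-[C-]#[O+])(<-[C-]#[O+])[CH2:1][CH2:5]c1cc([nH]c(=O)n1[C@H]1O[C@H](CO)[C@H]([C@H]1O)O)=O`. The ligands of Co3 at the start include three carbon monoxide ligands, beside H3 and the alkene of C1 and C5, which is held side-on. As drawn, the step is an insertion of an alkene into a cobalt-hydrogen bond that gives the linear alkyl. Where does H3 go, then? C5-H3 forms, and Co3-H3 and Co3-C5 pass into an agostic contact. Energies and coordinates were obtained with OrbMol v2, which is a neural network potential; OrbMol v2 aims to copy ωB97M-V/def2-TZVPD, and a small network taught at this level on like steps corrected energies and geometries alike. At the start the alkene is already lined up with the bond from Co3 to H3.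

The forecaster had the drawing, the kind of step, the method and a note on the starting form, but no number. The forecaster saw a metal centre with every site filled turning into an alkyl with an open site, which it expected a weak agostic contact to fill in part. It reasoned that the carbon monoxide ligands, as strong acceptors, weakened Co3-H3 and held the alkene loosely, and that both effects favoured a low barrier. It judged that C4 loosened Co3-H3 further and that H3 had only to slide to C5, with little reorganisation. It weighed against this the electron-poor uracil ring on C5, which hindered that carbon and lost its conjugation with the alkene, yet it also reasoned, mistakenly, that the ring made C5 a fair acceptor of hydride-like hydrogen, when such a ring makes the far carbon, C1, the electrophilic end. It expected the overall exchange to pay off, trimmed by the lost conjugation and the open site, with an agostic contact or a contact from the ring carbonyl recovering some of the gain. It pictured an early to central saddle point, with Co3-H3 stretched only a little and C5-H3 still long.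

Now turn to the calculation, starting with the energies. Numbers mean gas-phase electronic energy, counted from the starting form. The step has a barrier of 3.8 kcal/mol. The path started from one starting conformer. The step ends 6.9 kcal/mol below its start, which leaves a barrier of 10.7 kcal/mol for the way back. One arrangement of the ligands was computed, and no other reactive group of the molecule was tried. The complex was computed as a singlet at all three points. Zero-point energy is left out of the electronic energies, and a hydrogen moves in this step.

Next, follow the atoms, taking first the bond being made. At the saddle point C5-H3 is 1.65 Å, at the end 1.17 Å. Then take the bond being given up. Co3-H3 moves from 1.47 Å through 1.48 Å at the saddle point to 1.72 Å. What becomes of the hold on C5? Co3-C5 is 2.18 Å at the start, 2.12 Å in the transition structure and 2.22 Å at the end. C5-C1 goes from 1.37 Å at the start to 1.40 Å at the saddle and to 1.50 Å at the end. At the transition state Co3-C1 is 2.07 Å, at the end 1.96 Å. Two angles complete the picture of the moving hydrogen: the angle C1-Co3-H3 is 90° in the transition state, and the angle Co3-H3-C5 is 85° at the saddle. On Co3, C4 starts opposite H3, and at the end it stands beside H3. At the end H3 and C5 are held by Co3 in an agostic contact that is not drawn.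

Now set the forecast beside the calculation, one verdict at a time. On the barrier the forecaster gave 7.0 kcal/mol, which is 3.2 kcal/mol too high. The guess for the end minus the start, -6.0 kcal/mol, lay 0.9 kcal/mol too high. On C5-H3 in the transition structure the forecaster named 1.68 Å, which is 0.03 Å too long. The guess of 1.55 Å for Co3-H3 in the transition state proved 0.07 Å too long. Which carbon ends on cobalt was set by the drawing and not found by the calculation.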